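The bonds to make or rework in `FC(F)(F)Oc1ccc[c:5]([N:1]=[N+:3]=[N-:2])[n:9]1>>FC(F)(F)Oc1ccc[c:5]2[n:1][n:3][n:2][n:9]12` are N9-N2, C5-N1 and N3-N2. N9-N2 is the one new bond, and it forms between the ring nitrogen and the end nitrogen of the azide. Nothing breaks as drawn: no atom leaves, every old link stays in place, and the product is an isomer of the starting azide. Look at the starting material. It is a pyridine ring carrying two groups. The trifluoromethoxy group stands on the ring carbon to one side of N9, and the azide stands on C5, to the other side. So both groups flank the ring nitrogen. The azide itself is a chain of three nitrogens: N1 is bonded to C5, N3 is the middle atom with the formal plus charge, and N2 is the end atom with the formal minus charge. N9 has two neighbours in the azide, and N2 has one. Link those two atoms and a ring closes: C5, N1, N3, N2, N9, and back to C5. The product as drawn has a five-membered ring with one carbon and four nitrogens, fused to a six-membered ring. The two rings share C5 and N9. N9 now has three neighbours: C5, N2 and the carbon bearing the trifluoromethoxy group. The formal charges of the azide are gone from the drawing. C5-N1 is a single bond in the azide and gains double-bond character in the product. N3-N2 is drawn double in the azide and remains a link in the new ring. The job is a ring closure, with the trifluoromethoxy group carried along on its carbon. How high is the barrier to this closure?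

Each number in a solvent rests on single points at the gas-phase geometries, in electronic energy at B3LYP-D3(BJ)/def2-SVP, and is set against the gas phase; the barrier is counted from the minimum at the reactant end of the path; up to 0.5 kcal/mol counts as about the same. In the calculation, the closure of the azide onto N9 has a barrier of 26.2 kcal/mol in the gas phase. Acetonitrile lowers the barrier by 1.7 kcal/mol in the conductor-like model and lowers it by 2.7 kcal/mol in SMD. Toluene lowers the barrier by 0.9 kcal/mol in the conductor-like model and lowers it by 1.6 kcal/mol in SMD. Of the two solvents in the conductor-like model, acetonitrile gives the lower barrier, by 0.8 kcal/mol. By charge is meant the IAO charge. The labelled atoms are the azide nitrogens N1, N3 and N2, the ring nitrogen N9 and the ring carbon C5, and at them N9-N2 forms, C5-N1 gains double-bond character and the order of N3-N2 changes. The labelled atoms bear 0.44 e less charge, whatever its sign, at the transition state than at the reactant end of the path. Of every 100 steps computed alike whose labelled atoms bear over 0.10 e less charge, signs aside, at the transition state, acetonitrile in the conductor-like model lowers the barrier in 31, leaves it about the same in 36 and raises it in 33: this step is one of the 31 with the lower barrier; in SMD acetonitrile lowers this step's barrier.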